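`N#C[C:1]1(C#N)[CH2:2][N:8]1c1ccc(-c2c(F)c(F)c(F)c(F)c2F)cc1`

Two cyano groups sit on C1 and a para-substituted phenyl ring sits on N8 in the step `N#C[C:1]1(C#N)[CH2:2][N:8]1c1ccc(-c2c(F)c(F)c(F)c(F)c2F)cc1>>N#C[C-:1](C#N)[N+:8](c1ccc(-c2c(F)c(F)c(F)c(F)c2F)cc1)=[CH2:2]`. As drawn, from left to right, this step is a ring opening of an aziridine to an azomethine ylide.

What does the reactant hold? Its three-membered ring is made of C1, C2 and N8. C1 is a ring carbon without hydrogen, and its two bonds outside the ring go to the two cyano groups. C2 is the ring methylene, with two hydrogens and no other substituent. N8 carries the aryl group as its third substituent. That aryl group is a benzene ring that bears a pentafluorophenyl ring para to N8, and the five fluorine atoms all stand on that outer ring.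

Which bonds change? C1-C2 breaks. This ring bond joins the carbon with the two cyano groups to the methylene carbon. N8-C2 rises to a double bond. The bond that joins C1 to N8 stays in place as drawn, and so do the two cyano groups and both aryl rings. Both sides of the arrow hold the same atoms, and no other molecule takes part.

What is new in the product? The ring is open, and the reacting atoms form a chain with N8 between C1 and C2. N8 now bears a formal positive charge, C1 bears a formal negative charge beside its two cyano groups, and C2 is a methylene end. The two formal charges cancel, and the molecule as a whole is neutral.

Gas phase, electronic energies, barriers from the reactant at its lowest located minimum; the geometries come from B3LYP-D3(BJ)/def2-SVP. At B3LYP-D3(BJ)/def2-SVP this step's barrier is 24.6 kcal/mol, at ωB97M-V/def2-TZVP 32.8 kcal/mol: a move by +8.2 kcal/mol. Over 57 steps of the class, computed alike, that change has a median of +8.1 kcal/mol; its middle eight tenths run from +7.3 kcal/mol to +8.3 kcal/mol: this step lies inside that span. Add the class's median to a barrier at B3LYP-D3(BJ)/def2-SVP: in eight of ten or more of these steps the sum lay within 0.8 kcal/mol of the barrier at ωB97M-V/def2-TZVP; on a next step of the class allow for as much. For this step too the sum came within the allowance: 32.7 kcal/mol, 0.1 kcal/mol from its barrier at ωB97M-V/def2-TZVP.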